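`C/[N+:7]([CH2-:5])=[CH:4]/C#N.COC[C:3]#[CH:1]>>COC[C:3]1=[CH:1][C@@H:4](C#N)[N:7](C)[CH2:5]1`

`C/[N+:7]([CH2-:5])=[CH:4]/C#N.C[C:3]#[CH:1]>>C[N:7]1[CH2:5][C:3](C)=[CH:1][C@@H:4]1C#N`

One class holds both reactions shown: taken from left to right as drawn, either one is a 1,3-dipolar cycloaddition of an azomethine ylide to an alkyne.

The single change between the two structures is the group on C3: the methoxymethyl member carries a methoxymethyl group there, the methyl member a methyl group. On the left-hand side of each member stand two molecules. One, the same in both, is the azomethine ylide, in which N7 bears a methyl group and a positive formal charge, the methylene end C5 bears the negative formal charge, and a double bond joins N7 to C4, the carbon with the cyano group. The other is a terminal alkyne, with the triple bond C1-C3, a hydrogen on C1 and the varied group on C3. On the right-hand side of each member stands one neutral molecule with a five-membered ring that contains one nitrogen. Two bonds are new there: C4-C1 and C5-C3. The triple bond C1-C3 has become a double bond, and the double bond between N7 and C4 a single bond; the formal charges are gone. On the right-hand side the varied group is on C3, now a ring carbon; on both sides it sits on an atom whose bonds change. In the methoxymethyl member, one carbon separates the oxygen of the group from C3.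

What is compared throughout is the electronic reaction energy at B3LYP-D3(BJ)/def2-SVP; reactants and products keep their gas-phase structures, and the solvent model is applied to these in a single-point calculation; reaction energies are ranked with their signs, the more negative being the lower, and not ranked at 1.0 kcal/mol or less apart; right-hand side less left-hand side, taken between the separate, relaxed molecules of the two sides: that is either member's reaction energy.

In the gas phase, -75.0 kcal/mol is computed as the reaction energy of the methoxymethyl member, -72.2 kcal/mol as that of the methyl member; the two differ by 2.8 kcal/mol, with the methoxymethyl member the lower.

In a conductor-like polarizable continuum model of toluene the reaction energy of the methoxymethyl member is -71.7 kcal/mol and that of the methyl member -68.8 kcal/mol, so that the methoxymethyl member lies 2.9 kcal/mol lower.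

The methyl member's reaction energy less the methoxymethyl member's equals the energy of an exchange on paper, in which the methyl member's reaction runs forwards and the methoxymethyl member's backwards.

The methoxymethyl member's reaction energy shifts by +3.3 kcal/mol between the gas phase and the conductor-like model of toluene; the methyl member's shifts by +3.4 kcal/mol; the difference was +2.8 kcal/mol and becomes +2.9 kcal/mol: a change of 0.1 kcal/mol.

From 374 reactions of this class 545 pairs were formed and counted: this change of medium shifts a reaction energy by 2.3 kcal/mol and the difference within a pair by 0.4 kcal/mol, median sizes; in eight pairs out of ten the difference changes by at most 0.8 kcal/mol; 468 pairs can be ranked in the gas phase, and in the conductor-like model of toluene the ranking is unchanged in 462, reversed in none and lost, as too close, in 6; that count includes this pair.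

For a pair of the class that was not counted, carry the difference in the gas phase over unchanged; eight times out of ten the difference in the conductor-like model of toluene lies within 0.8 kcal/mol of that; in 462 of the 468 ranked pairs the lower member stays the same; single reaction energies are shifted at least twice as much, 2.3 kcal/mol against 0.4 kcal/mol in the median; what is measured is the change of medium, not the error of the continuum model.

Carried over unchanged, this pair's difference would be off by 0.1 kcal/mol, within the 0.8 kcal/mol allowed; and the methoxymethyl member keeps the lower reaction energy from the gas phase to the conductor-like model of toluene.

How often such an estimate holds was counted on some computed cases of the class; for further cases it may hold less often.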